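`CC(=O)[N-:9][N+:5](C)=[CH2:6].FC[C:2]#[CH:3]`

Note to self: read the drawing before anything else. N9 carries the acetyl group and a formal negative charge. N5 next to it carries a methyl group and a formal positive charge, and N5 is doubly bonded to the methylene carbon C6. On the other molecule, C2 carries the fluoromethyl group, C3 carries a hydrogen, and a triple bond joins the two.

The whole step: `CC(=O)[N-:9][N+:5](C)=[CH2:6].FC[C:2]#[CH:3]>>CC(=O)[N:9]1[N:5](C)[CH2:6][C:2](CF)=[CH:3]1`. The step drawn here, read from left to right, is a 1,3-dipolar cycloaddition of an azomethine imine to an alkyne. C6-C2 forms and N9-C3 forms. C6-N5 drops to a single bond. C2-C3 ends as a double bond in the product. The product has a five-membered ring.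

How high should the barrier be? The forecaster reasoned that the acetyl group would pull electron density off N9 and raise the barrier. It judged that the alkyne would offer no strong electronic match to the dipole. The forecaster expected the bond from C6 to the substituted carbon C2 to run against the polar preference of the dipole and the alkyne. For the reaction energy, it expected the exchange of the triple bond and the carbon-nitrogen double bond for two new bonds and a ring double bond to release a lot of energy. The forecaster reasoned that the lost delocalization of the dipole would pay back only part of that.

Time to pin the energies down. The level is ωB97M-V/def2-TZVP//B3LYP-D3(BJ)/def2-SVP in the gas phase, the energies are given in electronic energy and a barrier is counted from the separated molecules, unless something else is named. The calculation gives a 9.0 kcal/mol barrier at ωB97M-V/def2-TZVP//B3LYP-D3(BJ)/def2-SVP in the gas phase, in electronic energy, above the separated molecules. The blind forecast of 19.0 kcal/mol for the barrier in electronic energy above the separated molecules at ωB97M-V/def2-TZVP//B3LYP-D3(BJ)/def2-SVP in the gas phase was 10.0 kcal/mol too high.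

Now up the ladder of energy kinds. Next stands a 10.0 kcal/mol barrier at ωB97M-V/def2-TZVP//B3LYP-D3(BJ)/def2-SVP in the gas phase, in electronic energy with zero-point energy, above the separated molecules. The enthalpy of activation is the heat content of the saddle point minus that of the separated molecules, with zero-point and thermal energy included. Its rung is a 9.6 kcal/mol barrier at ωB97M-V/def2-TZVP//B3LYP-D3(BJ)/def2-SVP in the gas phase, in enthalpy, above the separated molecules. The free-energy rung is a 22.7 kcal/mol barrier at ωB97M-V/def2-TZVP//B3LYP-D3(BJ)/def2-SVP in the gas phase, in free energy (harmonic, 1 atm), above the separated molecules. Treating the low modes differently brings a 22.9 kcal/mol barrier at ωB97M-V/def2-TZVP//B3LYP-D3(BJ)/def2-SVP in the gas phase, in free energy (low modes after Grimme, 1 atm), above the separated molecules. Changing the standard state of the harmonic value brings a 20.8 kcal/mol barrier at ωB97M-V/def2-TZVP//B3LYP-D3(BJ)/def2-SVP in the gas phase, in free energy (harmonic, 1 M), above the separated molecules. The last rung is a 21.0 kcal/mol barrier at ωB97M-V/def2-TZVP//B3LYP-D3(BJ)/def2-SVP in the gas phase, in free energy (low modes after Grimme, 1 M), above the separated molecules.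

Where does the step lead? The step ends with a -65.8 kcal/mol reaction energy at ωB97M-V/def2-TZVP//B3LYP-D3(BJ)/def2-SVP in the gas phase, in electronic energy, between the separate, relaxed molecules of the two sides. The blind forecast of -46.0 kcal/mol for the reaction energy in electronic energy between the separate, relaxed molecules of the two sides at ωB97M-V/def2-TZVP//B3LYP-D3(BJ)/def2-SVP in the gas phase was 19.8 kcal/mol too high. The path shows a -56.9 kcal/mol reaction energy at ωB97M-V/def2-TZVP//B3LYP-D3(BJ)/def2-SVP in the gas phase, in electronic energy, between the minima at the two ends of the path. The path also shows a -56.9 kcal/mol reaction energy at B3LYP-D3(BJ)/def2-SVP in the gas phase, in electronic energy, between the minima at the two ends of the path.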